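`C[C:7]#[N+:3][O-:8].C/[N:4]=[CH:5]/CC(F)(F)F>>C[C:7]1=[N:3][O:8][C@@H:5](CC(F)(F)F)[N:4]1C`

`C[C:7]#[N+:3][O-:8].C/[N:4]=[CH:5]/CC(F)F>>C[C:7]1=[N:3][O:8][C@H:5](CC(F)F)[N:4]1C`

One class holds both reactions shown: taken from left to right as drawn, either one is a 1,3-dipolar cycloaddition of a nitrile oxide to an imine.

The trifluoromethyl member and the difluoromethyl member share one partner, a nitrile oxide with a methyl group on C7 and the chain C7-N3-O8, formally positive at N3 and negative at O8. The other partner in each is an imine: N4 carries a methyl group, and C5 carries a hydrogen and a side chain. On the right-hand side of each reaction stands one molecule, a ring of five atoms in the sequence C7, N3, O8, C5, N4, with no formal charges. The bonds that the right-hand side has and the left-hand side has not are C7-N4 and O8-C5. Neither reaction removes a connection between two atoms: C7-N3, a triple bond on the left, is a double bond on the right, and N4-C5, double on the left, drops to a single bond. The one changed group ends the side chain: the trifluoromethyl member has three fluorines on the terminal carbon, the difluoromethyl member two fluorines and a hydrogen. On the left-hand side a methylene carbon joins that group to C5 of the imine; on the right-hand side it joins the group to C5 of the ring, the carbon bonded to O8 and N4.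

Lower means further towards the negative; at 1.0 kcal/mol or less apart, two reaction energies are too close to call; neither the level nor the medium changes: each number is a reaction energy at B3LYP-D3(BJ)/def2-SVP in the gas phase; for both members the reaction energy is taken between the separate, relaxed molecules of the two sides, right-hand side less left-hand side; reactants and products keep the structures optimised at B3LYP-D3(BJ)/def2-SVP, where their harmonic frequencies are computed as well; in the free energies the temperature is 298.15 K and each molecule is an ideal gas at 1 atm; where two molecules become one, the free motion of two is traded for vibration in one, and the entropy so lost puts the reaction energy in free energy above the electronic one.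

The trifluoromethyl member has a reaction energy of -41.1 kcal/mol in electronic energy, the difluoromethyl member one of -43.1 kcal/mol; the difference comes to 2.0 kcal/mol, and the lower value belongs to the difluoromethyl member.

The trifluoromethyl member's reaction energy in free energy amounts to -24.4 kcal/mol, the difluoromethyl member's to -25.1 kcal/mol; neither is named as the lower, since 0.7 kcal/mol is too close to call.

The difference, the difluoromethyl member's reaction energy less the trifluoromethyl member's, is what a formal exchange would cost or give: the difluoromethyl member's reaction forwards together with the trifluoromethyl member's backwards.

The step from electronic energy to free energy changes the reaction energy of the trifluoromethyl member by +16.7 kcal/mol and that of the difluoromethyl member by +18.0 kcal/mol; that takes the difference from -2.0 kcal/mol to -0.7 kcal/mol: a change of 1.3 kcal/mol.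

In this class, where 81 pairs of 67 reactions are counted, the median shift of a reaction energy is 17.3 kcal/mol in size, the median change of a difference 0.8 kcal/mol; eight in ten differences change by 1.7 kcal/mol or less; a lower member can be named in electronic energy in 67 pairs: in free energy the same member is lower in 58, the other in none, and the call is too close in 9; the pairs counted for the class include this pair.

For one more pair from the class, no correction is applied: the difference in electronic energy is taken over in free energy, and eight times out of ten that misses by 1.7 kcal/mol or less; the ranking is kept in 58 of 67 ranked pairs; a difference changes by 0.8 kcal/mol in the median, a reaction energy on its own shifts by 17.3 kcal/mol: at least twice as much; the accuracy of the harmonic treatment is not what these counts test.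

This pair's own difference changes by 1.3 kcal/mol between the two settings, within the rule's 1.7 kcal/mol; the ranking that can be given in electronic energy, with the difluoromethyl member lower, is too close to call in free energy.

How often such an estimate holds was counted on some computed cases of the class; for further cases it may hold less often.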